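Student: In this rearrangement, where along the path does the transition state sit, and how high is it?

Start with what can be read off the drawing. The reactant is `N#Cc1ccc([C:9]([CH2:1][O:6][CH:3]=[CH2:4])=[CH2:5])cc1`. C9 carries three things: the benzene ring with a cyano group at its opposite end, the terminal methylene C5 through a double bond, and the methylene C1. C1 is joined to the ether oxygen O6, and O6 bears a vinyl group made of C3 and C4. The product is `N#Cc1ccc([C:9](=[CH2:1])[CH2:5][CH2:4][CH:3]=[O:6])cc1`, an aldehyde whose chain hangs on the same aryl-bearing carbon.

Comparing the two drawings gives the list of changes. C4-C5 forms. O6-C1 breaks. C3-O6 rises to a double bond, C1-C9 rises to a double bond, C4-C3 drops to a single bond, and C9-C5 drops to a single bond. The reacting atoms C1, C9, C5, C4, C3 and O6 form a ring of six atoms at the transition state, and the shape studied here is the boat.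

What would one expect from the structures alone? The forecaster reasoned that a boat should cost somewhat more than a chair. It thought that the cyano-bearing aryl group would bring the barrier down a little, but it expected the boat penalty to outweigh that. The forecaster expected the carbon-oxygen bond to change ahead of the new carbon-carbon bond, since it thought the aryl group on the allyl part would support a more dissociative character, a premise that is probably mistaken, as the group sits on the middle carbon, C9, where an allyl charge or radical cannot spread into it. The forecaster judged that the energy released would be moderate, so it expected a transition state near the middle of the path. It also expected a single stage, with no intermediate on the way.

Now walk the path from the reactant end. Two conventions are needed. For the energies, what follows is electronic energy at B3LYP-D3(BJ)/def2-SVP in the gas phase wherever nothing else is named, with each barrier counted from the minimum at the reactant end of the path. For the bonds, the bond orders are of Wiberg's kind, in the IAO basis and the charges are IAO charges.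

Look at the two ends of the chain, C4 and C5, and at the ether link from O6 to C1, near the start of the stretch: 4% into the stretch of the path in which the bonds change, the electronic energy at B3LYP-D3(BJ)/def2-SVP in the gas phase stands at 16.5 kcal/mol above the minimum at the reactant end of the path; C4-C5 is 2.70 Å long (bond order 0.04), O6-C1 is 1.48 Å long (0.88).

The next place to inspect the same two bonds is the top of the profile. There, 42% into that stretch the energy stands at 30.8 kcal/mol; C4-C5 is 2.35 Å long (bond order 0.32), O6-C1 is 1.90 Å long (0.45). As to the location of that top, the transition state lies at 42% of the stretch of the path in which the bonds change.

How do the two bonds compare at that place? O6-C1 is further along than C4-C5 at the transition state. Each bond also has its own midpoint: O6-C1 reaches half of its change at 41% of the stretch of the path in which the bonds change, and C4-C5 reaches half of its change at 54% of that stretch.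

For the height of the top, the path itself shows a barrier of 30.8 kcal/mol in electronic energy above the minimum at the reactant end of the path at B3LYP-D3(BJ)/def2-SVP in the gas phase. A single-point energy on the same geometries yields a barrier of 35.7 kcal/mol in electronic energy above the minimum at the reactant end of the path at ωB97M-V/def2-TZVP//B3LYP-D3(BJ)/def2-SVP in the gas phase.

That leaves the forecast to be checked. On the height, the blind forecast of 33.0 kcal/mol for the barrier in electronic energy above the minimum at the reactant end of the path at B3LYP-D3(BJ)/def2-SVP in the gas phase came out 2.2 kcal/mol too high. Turning to the sequence of the two bonds: the blind forecast that O6-C1 would change before C4-C5 along the path has the numbers leaning for it: they put O6-C1 ahead, though not by enough on every measure for a firm call. The forecast that the transition state would be central holds: judged by how far the bond changes have come, the transition state is central. Regarding the course of the path as a whole, the forecast that the path would run in one stage holds: the path runs in one stage.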